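Student: How close can one get to the transition state of this cycloaddition by looking at the drawn molecules alone, and where does such a reading drift from what the calculation finds?

Let us begin with what the forecaster could see and what was hidden. It had the two drawn molecules, the product, the list of bonds that change, the method and the medium. It had no energy, no length and no bond order of the calculation. The whole reaction is `F/[CH:8]=[CH:1]/[CH:9]=[CH2:7].O=C1CC[CH:5]=[C:2]1Br>>O=C1CC[C@H:5]2[CH2:7][CH:9]=[CH:1][C@H:8](F)[C@@:2]12Br`. For names, partner A is `[CH2:7]=[CH:9]/[CH:1]=[CH:8]/F`, which bears C1, C7, C8 and C9, and partner B is `O=C1CC[CH:5]=[C:2]1Br`, which bears C2 and C5. On the chain of four carbons, C8 carries the fluorine and C7 is the methylene end. In the five-membered ring, C2 carries the bromine and stands next to the carbonyl carbon, and C5 is the ring carbon at the other end of the double bond. Two new bonds form, C7-C5 and C8-C2, so a new six-membered ring is fused onto the old ring.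

Now the reasoning. The forecaster reasoned that the empty orbital of the ring partner would be largest on C5. It reasoned that the fluorine would push density along the chain to C7. The forecaster concluded that C7-C5 would be the strongly interacting contact, and it expected this distance to be the tighter of the two. For C8-C2 the forecaster argued that two substituted carbons with a weaker orbital match would stay further apart. For the barrier the forecaster thought that the bromine on C2 and the fluorine on the chain would each add something to the hurdle of an unsubstituted pair. The forecaster pictured the bond orders as roughly midway on average, so it expected a central transition state.

Then the calculation, one item at a time. The reacting atoms form a ring of six at the exo saddle point, and the path runs in one stage. The optimised saddle point has C7-C5 measuring 2.06 Å at the transition state. On this contact, the forecast of 2.22 Å for C7-C5 came out 0.16 Å too long. The other forming bond appears with C8-C2 measuring 2.50 Å. The forecast of 2.52 Å for C8-C2 came out 0.02 Å too long, which counts as a hit. For scale, the finished bonds show C7-C5 measuring 1.55 Å at the product end of the path and C8-C2 measuring 1.52 Å.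

Lengths are one gauge of how far the bonds have come, and bond orders are another. A word on definitions is needed here: charges are IAO charges and bond orders are Wiberg bond orders in the IAO basis, at B3LYP-D3(BJ)/def2-SVP. By that gauge the bond order of C7-C5 at the transition state, 0.47, is larger than that of C8-C2, 0.22. Within the chain and the ring, the saddle point carries a C9-C1 bond order of 1.37 at the transition state, a C7-C9 bond order of 1.44 and a C5-C2 bond order of 1.38. Expressed as progress, C7-C5 stands at 48% of its change in bond order, while C8-C2 stands at 22% of its change in bond order. Over both bonds, the two forming bonds have made 35% of their change in bond order on average. As to where the saddle point lies on the way, the blind forecast that the transition state would be central does not hold: this is an early transition state.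

The frontier orbitals can be looked at as well: the gap from the HOMO of partner A to the LUMO of partner B at B3LYP-D3(BJ)/def2-SVP, 4.8 eV, is smaller than the gap from the HOMO of partner B to the LUMO of partner A at B3LYP-D3(BJ)/def2-SVP, 6.1 eV.

What remains is the height of the hurdle, and energies need a convention. Throughout, the level is PBE0-D3(BJ)/def2-SVP//B3LYP-D3(BJ)/def2-SVP in the gas phase and the energies are given in electronic energy, unless something else is named; a barrier is counted from the separated molecules. The product side comes with a reaction energy of -49.5 kcal/mol in electronic energy between the separate, relaxed molecules of the two sides at PBE0-D3(BJ)/def2-SVP//B3LYP-D3(BJ)/def2-SVP in the gas phase. The climb to the saddle point comes out as a barrier of 13.2 kcal/mol in electronic energy above the separated molecules at PBE0-D3(BJ)/def2-SVP//B3LYP-D3(BJ)/def2-SVP in the gas phase. Set against that number, the blind forecast of 16.0 kcal/mol for the barrier in electronic energy above the separated molecules at PBE0-D3(BJ)/def2-SVP//B3LYP-D3(BJ)/def2-SVP in the gas phase came out 2.8 kcal/mol too high. On the same geometries the more reliable ωB97M-V/def2-TZVP gives this step a barrier of 21.8 kcal/mol and a reaction energy of -42.5 kcal/mol.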